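Start with the groups around the reacting atoms in `C=C[N:8]=[N+:6]=[N-:4].CO/[CH:9]=[CH:5]/C>>C=C[N:8]1[N:6]=[N:4][C@@H:9](OC)[C@@H:5]1C`. A vinyl group sits on N8 of the azide, N6 stands in the middle, and N4 is the bare far end. On the alkene, C9 carries a methoxy group and C5 a methyl group. New bonds N8-C5 and N4-C9 form, C5-C9 drops to a single bond, and so does N8-N6. The product holds a five-membered ring of three nitrogens and two carbons.

The step drawn here, read from left to right, is a 1,3-dipolar cycloaddition of an azide to an alkene.

The forecaster reasoned that the methoxy group would push density onto C5. It reasoned that C5 would then naturally reach for N4. The drawn pairing should therefore run against that polarization and cost more than the matched orientation. The azide would also have to bend and give up the stabilization of its linear form. The forecaster thought the vinyl group on N8 would lose some conjugation, and that this would slightly raise the cost. Two pi bonds traded for two sigma bonds should release energy over the whole step. The forecaster judged that the new ring and the lost stabilization of both partners would temper that release.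

The setting, unless another is named: electronic energy, ωB97M-V/def2-TZVP//B3LYP-D3(BJ)/def2-SVP, the gas phase, with a barrier measured from the separated molecules. How high is the climb? The calculation arrives at a barrier of 23.7 kcal/mol at ωB97M-V/def2-TZVP//B3LYP-D3(BJ)/def2-SVP in the gas phase, in electronic energy, above the separated molecules. The blind forecast of 23.0 kcal/mol for the barrier in electronic energy above the separated molecules at ωB97M-V/def2-TZVP//B3LYP-D3(BJ)/def2-SVP in the gas phase lies 0.7 kcal/mol under the calculated value and counts as a hit.

A barrier depends on where the count starts. The other starting point is the pair already in contact, where the calculation reports a barrier of 25.7 kcal/mol at ωB97M-V/def2-TZVP//B3LYP-D3(BJ)/def2-SVP in the gas phase, in electronic energy, above the complex of the two partners. Counted from the complex of the two partners the barrier in electronic energy at B3LYP-D3(BJ)/def2-SVP in the gas phase is 3.1 kcal/mol higher than counted from the separated molecules. The depth of the complex is no sharp number here: in a double-zeta basis close partners borrow each other's basis functions, and that lowers both the complex and the transition state by a few kcal/mol against the separated molecules.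

Now the level of theory, with the geometries kept. The barrier in electronic energy above the separated molecules in the gas phase, always with the saddle point and the minima on both sides as optimised at B3LYP-D3(BJ)/def2-SVP, comes to 16.6 kcal/mol at B3LYP-D3(BJ)/def2-SVP, 17.1 kcal/mol at PBE0-D3(BJ)/def2-SVP, 25.4 kcal/mol at ωB97X-D/def2-TZVP and 23.7 kcal/mol at ωB97M-V/def2-TZVP. Two of these levels can be set directly against the one that made the geometries. Set against B3LYP-D3(BJ)/def2-SVP, PBE0-D3(BJ)/def2-SVP//B3LYP-D3(BJ)/def2-SVP moves the barrier, counted from the separated molecules, by 0.5 kcal/mol: the two values count as about the same; both barriers are in electronic energy in the gas phase. Set against B3LYP-D3(BJ)/def2-SVP, ωB97X-D/def2-TZVP//B3LYP-D3(BJ)/def2-SVP raises the barrier, counted from the separated molecules, by 8.8 kcal/mol; both barriers are in electronic energy in the gas phase.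

Solvent models come last. At B3LYP-D3(BJ)/def2-SVP, in electronic energy, a conductor-like polarizable continuum model of toluene in place of the gas phase moves the barrier, counted from the separated molecules, by 0.4 kcal/mol: the two values count as about the same. Next, at B3LYP-D3(BJ)/def2-SVP, in electronic energy, the SMD (solvation model based on density) continuum model of toluene in place of the gas phase lowers the barrier, counted from the separated molecules, by 1.1 kcal/mol. Finally, at B3LYP-D3(BJ)/def2-SVP, in electronic energy, a conductor-like polarizable continuum model of acetonitrile in place of the gas phase moves the barrier, counted from the separated molecules, by 0.6 kcal/mol: the two values count as about the same.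

The path ends with a reaction energy of -28.4 kcal/mol at ωB97M-V/def2-TZVP//B3LYP-D3(BJ)/def2-SVP in the gas phase, in electronic energy, between the minima at the two ends of the path. The same path carries a reaction energy of -23.8 kcal/mol at B3LYP-D3(BJ)/def2-SVP in the gas phase, in electronic energy, between the minima at the two ends of the path. The step also shows a reaction energy of -33.2 kcal/mol at ωB97M-V/def2-TZVP//B3LYP-D3(BJ)/def2-SVP in the gas phase, in electronic energy, between the separate, relaxed molecules of the two sides. As for the overall energy change, the blind forecast of -30.0 kcal/mol for the reaction energy in electronic energy between the separate, relaxed molecules of the two sides at ωB97M-V/def2-TZVP//B3LYP-D3(BJ)/def2-SVP in the gas phase lies 3.2 kcal/mol over the calculated value.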